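A: Start with the drawn rings. `C[C:4]1=[CH:3][O:9][C@@H:2]1C(C)(C)C` and `C[C:4]1=[CH:3][O:9][C@H:2]1c1ccncc1` are both four-membered rings. The ring atoms are C2, C3, C4 and O9, with a double bond between C3 and C4. A methyl group sits on C4 and a hydrogen on C3. C2 carries the varied group: tert-butyl in one member, 4-pyridyl in the other.

B: Which bonds does the step touch?

A: O9-C2 breaks and the ring opens. O9-C3 rises to a double bond, C4-C2 rises to a double bond, and C3-C4 drops to a single bond.

B: The varied group sits on an atom that loses a bond. What would one expect from that?

A: The forecaster reasoned that C2 would develop a p orbital at the transition state. It expected the pyridine ring to conjugate with that orbital and stabilise the transition state. It expected the tert-butyl group to offer no such conjugation. The forecaster thought the electron-poor pyridine ring would temper the effect. The forecaster expected the 4-pyridyl member to have the lower barrier and guessed a size for the gap.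

B: The barriers, then.

A: The level is ωB97M-V/def2-TZVP//B3LYP-D3(BJ)/def2-SVP in the gas phase and the energies are given in electronic energy, unless something else is named; a barrier is counted from the reactant at its lowest located minimum. The blind forecast that the 4-pyridyl member would have the lower barrier holds: the barrier in electronic energy above the reactant at its lowest located minimum at ωB97M-V/def2-TZVP//B3LYP-D3(BJ)/def2-SVP in the gas phase for the tert-butyl member, 28.6 kcal/mol, is higher than that for the 4-pyridyl member, 26.4 kcal/mol. As for the gap, the blind forecast of 3.0 kcal/mol for the gap by which the 4-pyridyl member would lie below the other, both barriers taken in electronic energy above the reactant at its lowest located minimum at ωB97M-V/def2-TZVP//B3LYP-D3(BJ)/def2-SVP in the gas phase, came out 0.8 kcal/mol too large, which counts as a hit.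

B: And from one member to the other?

A: The barrier in electronic energy above the reactant at its lowest located minimum at ωB97M-V/def2-TZVP//B3LYP-D3(BJ)/def2-SVP in the gas phase of the 4-pyridyl member lies 2.2 kcal/mol below that of the tert-butyl member.

B: Now the transition states. How far has O9-C2 come in each member?

A: By bond order is meant the Wiberg bond order in the IAO basis, at B3LYP-D3(BJ)/def2-SVP. The share of its change in bond order that O9-C2 has made at the transition state of the tert-butyl member, 50%, and that at the transition state of the 4-pyridyl member, 48%, are about the same.

B: And the place of each transition state along the step?

A: The transition state is central in both members.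

B: Where does the step end?

A: In `C/[C:4]([CH:3]=[O:9])=[CH:2]\C(C)(C)C` for the tert-butyl member and `C/[C:4]([CH:3]=[O:9])=[CH:2]\c1ccncc1` for the 4-pyridyl member. The group on C2 now stands on a double bond to C4, and C3 carries the carbonyl. The reaction energy in electronic energy between the separate, relaxed molecules of the two sides at ωB97M-V/def2-TZVP//B3LYP-D3(BJ)/def2-SVP in the gas phase for the 4-pyridyl member, -26.0 kcal/mol, is lower than that for the tert-butyl member, -18.1 kcal/mol.

B: And the barriers at the level of the geometry?

A: The barrier in electronic energy above the reactant at its lowest located minimum at B3LYP-D3(BJ)/def2-SVP in the gas phase for the tert-butyl member, 25.6 kcal/mol, is higher than that for the 4-pyridyl member, 21.9 kcal/mol.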